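`CO[B:5](OC)[C@H:9]1[CH:8]=[CH:7][CH:6]=[C:4]1C1OCCO1`

The question is what exchanging the 1,3-dioxolan-2-yl group on C4 for a 4-pyridyl group does to the barrier of a boron shift around a five-membered ring. One member is drawn as `CO[B:5](OC)[C@H:9]1[CH:8]=[CH:7][CH:6]=[C:4]1C1OCCO1>>CO[B:5](OC)[C@@H:8]1[CH:9]=[C:4](C2OCCO2)[CH:6]=[CH:7]1`, and the other as `CO[B:5](OC)[C@H:9]1[CH:8]=[CH:7][CH:6]=[C:4]1c1ccncc1>>CO[B:5](OC)[C@@H:8]1[CH:9]=[C:4](c2ccncc2)[CH:6]=[CH:7]1`. In both reactants the dimethoxyboryl group sits on C9, the saturated carbon of the ring. Its neighbours in the ring are C8 and C4. B5-C8 forms and B5-C9 breaks, so boron moves from C9 to the adjacent C8. In the drawing, C9-C4 and C7-C6 each rise to a double bond, while C8-C7 and C6-C4 each drop to a single bond. The varied group stands on C4, which is next to C9 and two bonds from C8. C4 gains no bond to boron and loses none. The 1,3-dioxolan-2-yl group joins C4 through a saturated carbon bearing two oxygens, and the 4-pyridyl group joins it through the ring carbon across from the ring nitrogen.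

The forecaster pictured boron bridging C9 and C8 at the transition state. It reasoned that the five-membered ring would then take on partial anionic character, with some negative charge on C4. The forecaster argued that the 1,3-dioxolan-2-yl group would have no pi system to share that charge. The 4-pyridyl group should spread the charge into its ring and onto its nitrogen, and the forecaster expected this to stabilise the transition state relative to the reactant. The forecaster expected the 4-pyridyl member to have the lower barrier, and it guessed a size for the gap.

What follows is electronic energy at ωB97M-V/def2-TZVP on geometries from B3LYP-D3(BJ)/def2-SVP in the gas phase wherever nothing else is named, with each barrier counted from the reactant at its lowest located minimum. The blind forecast that the 4-pyridyl member would have the lower barrier holds: the barrier in electronic energy above the reactant at its lowest located minimum at ωB97M-V/def2-TZVP//B3LYP-D3(BJ)/def2-SVP in the gas phase for the 4-pyridyl member, 14.4 kcal/mol, is lower than that for the 1,3-dioxolan-2-yl member, 17.4 kcal/mol. As for the size of the gap, the blind forecast of 2.0 kcal/mol for the gap by which the 4-pyridyl member would lie below the other, both barriers taken in electronic energy above the reactant at its lowest located minimum at ωB97M-V/def2-TZVP//B3LYP-D3(BJ)/def2-SVP in the gas phase, came out 1.0 kcal/mol too small, which counts as a hit. Member against member, the barrier in electronic energy above the reactant at its lowest located minimum at ωB97M-V/def2-TZVP//B3LYP-D3(BJ)/def2-SVP in the gas phase of the 1,3-dioxolan-2-yl member lies 3.0 kcal/mol above that of the 4-pyridyl member.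

C4 is bonded to C9, the carbon that boron leaves. The next thing to ask about is the pair of boron-carbon distances at the transition state, B5-C9 and then B5-C8. In the optimised structures, B5-C8 at the transition state of the 1,3-dioxolan-2-yl member, 1.79 Å, and B5-C9, 1.81 Å, are about the same, and B5-C8 at the transition state of the 4-pyridyl member, 1.80 Å, and B5-C9, 1.83 Å, are about the same. The remaining question is how far the two bonds have come and how evenly they change. Bond orders are Wiberg bond orders in the IAO basis, at B3LYP-D3(BJ)/def2-SVP. Side by side, the two members are about the same in the B5-C8 distance, the B5-C9 distance, the mean share of their change in bond order that the two forming and breaking bonds have made and the synchronicity, all at the transition state. Along the path, the transition state is central in both members. The step ends with boron on C8 and the varied group still on C4. For the two ends of the path, the reaction energy in electronic energy between the separate, relaxed molecules of the two sides at ωB97M-V/def2-TZVP//B3LYP-D3(BJ)/def2-SVP in the gas phase for the 4-pyridyl member, 2.4 kcal/mol, is lower than that for the 1,3-dioxolan-2-yl member, 3.7 kcal/mol. One further comparison of the two barriers remains. The barrier in electronic energy above the reactant at its lowest located minimum at B3LYP-D3(BJ)/def2-SVP in the gas phase for the 4-pyridyl member, 14.8 kcal/mol, is lower than that for the 1,3-dioxolan-2-yl member, 18.6 kcal/mol.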